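Let us start with the ring of six reacting atoms, and put the reaction on the board with the methylthio member as our example: `CS/[CH:7]=[CH:8]/[CH:4]=[CH2:3].COC(OC)[CH:1]=[O:5]>>COC(OC)[C@@H:1]1[C@H:7](SC)[CH:8]=[CH:4][CH2:3][O:5]1`. We walk round the ring. C1 and O5 are the aldehyde carbon and its oxygen in `COC([CH:1]=[O:5])OC`, and C3, C4, C8 and C7 are the four carbons of the diene `[CH2:3]=[CH:4]/[CH:8]=[CH:7]/SC`. Two bonds form, C7-C1 and C3-O5. In the product `COC(OC)[C@H:1]1[O:5][CH2:3][CH:4]=[CH:8][C@H:7]1SC`, C8-C4 rises to a double bond and C1-O5, C3-C4 and C7-C8 drop to single bonds.

Now the one change. The acetyl member carries an acetyl group on C7 in place of the methylthio group, and its diene is `[CH2:3]=[CH:4]/[CH:8]=[CH:7]/C(C)=O`. Everything else stays as drawn. C7 is an atom that gains a bond in this step, and the group sits directly on it. What does the swap do to the barrier? How far has the bond at C7 come in each transition state, and how far the bond at the other end of the ring?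

Before any energy, we fix our terms: the setting, unless another is named: electronic energy, ωB97M-V/def2-TZVP//B3LYP-D3(BJ)/def2-SVP, the gas phase, with a barrier measured from the separated molecules. For the swap on C7, going from the methylthio member to the acetyl member lowers the barrier in electronic energy above the separated molecules at ωB97M-V/def2-TZVP//B3LYP-D3(BJ)/def2-SVP in the gas phase by 4.3 kcal/mol, from 24.1 kcal/mol to 19.8 kcal/mol.

Now we look at each transition state. The calculation has the methylthio member's transition state endo, and the acetyl member's endo, with the acetyl carbonyl turned s-cis to the reacting C7-C8 double bond beside it. For the bonds we need one term: by bond order is meant the Wiberg bond order in the IAO basis, at B3LYP-D3(BJ)/def2-SVP. We begin at C7-C1, the bond at the carbon that carries the group, and then go to C3-O5 at the other end of the ring. With both bonds in view, the two members are about the same in the mean share of their change in bond order that the two forming bonds have made, the share of its change in bond order that C7-C1 has made, the share of its change in bond order that C3-O5 has made and the synchronicity, all at the transition state. For the acetyl member on its own, C3-O5 and C7-C1 are about equally far along at the transition state of the acetyl member.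

Where on the path do the saddle points stand? The transition state is central in both members. And where does the step end? The reaction energy in electronic energy between the separate, relaxed molecules of the two sides at ωB97M-V/def2-TZVP//B3LYP-D3(BJ)/def2-SVP in the gas phase for the methylthio member, -29.0 kcal/mol, and that for the acetyl member, -29.4 kcal/mol, are about the same.

Last, we set the two barriers side by side again: the barrier in electronic energy above the separated molecules at B3LYP-D3(BJ)/def2-SVP in the gas phase for the methylthio member, 16.7 kcal/mol, is higher than that for the acetyl member, 13.5 kcal/mol.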